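`COC(=O)Oc1ccc(/[N:5]=[CH:6]/[C:3](C)=[N+:2]=[N-:8])cc1`

Which bonds have to be made and which broken at N5, C6, C3, N2 and N8 in `COC(=O)Oc1ccc(/[N:5]=[CH:6]/[C:3](C)=[N+:2]=[N-:8])cc1>>COC(=O)Oc1ccc(-[n:5]2[cH:6][c:3](C)[n:2][n:8]2)cc1`?

As drawn, from left to right, this step is a ring closure of an alpha-diazoimine to a 1,2,3-triazole.

Let us take the bonds one at a time. One bond is new: N5-N8 forms, and it closes the ring. No pair of bonded atoms comes apart in the drawing, and the two sides are isomers. N5-C6, the double bond of the imine on the left, drops to a single bond. C6-C3, a single bond on the left, rises to a double bond. C3-N2, a double bond on the left, drops to a single bond.

Now the two molecules. The left side is an open chain, an aryl imine whose carbon C6 is joined to the diazo carbon C3. The diazo unit is drawn with two double bonds in a row, from C3 to N2 and from N2 to N8. N2 bears the formal plus charge, and N8, the end of the chain, bears the formal minus charge. The right side is a neutral five-membered ring of N5, C6, C3, N2 and N8, with three nitrogens in a row and no formal charge on any atom.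

At the reacting atoms, N5 carries a benzene ring with a methyl carbonate group, attached through oxygen, in the para position. C6 carries a hydrogen, and C3 carries a methyl group.

Throughout this class one molecule becomes another; a reaction energy here is the product side's energy less the reactant side's, taken between the minima at the two ends of the path; the level is B3LYP-D3(BJ)/def2-SVP in the gas phase, for geometries and harmonic frequencies too.

This step has an electronic reaction energy of -21.0 kcal/mol; with zero-point energy it stands at -19.0 kcal/mol: a correction of +2.0 kcal/mol.

Every vibration keeps some energy even at absolute zero, its zero-point energy; no molecule is gained or lost here, so the correction reflects stiffer or softer vibrations, not more or fewer of them.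

Over all 550 computed steps in which one molecule becomes another, whatever their class, none larger than 23 non-hydrogen atoms, the correction has a median of +0.3 kcal/mol, and four in five lie between -1.0 kcal/mol and +2.1 kcal/mol; where no class is known, nothing is added to the electronic reaction energy; keep a margin of 1.8 kcal/mol.

Set apart as this class, 38 counted steps show a median correction of +2.0 kcal/mol, with +2.0 kcal/mol to +2.2 kcal/mol for four in five; this step lies at the lower end of that range.

To estimate the reaction energy with zero-point energy of a further step of this class, add 2.0 kcal/mol to its electronic reaction energy and allow 0.2 kcal/mol (how far that range reaches from its median); what the margin covers is the correction's spread, not the error of a reaction energy.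

This step by the coarser rule: -21.0 kcal/mol unchanged, against -19.0 kcal/mol from the calculation, a gap of 2.0 kcal/mol, outside that rule's margin of 1.8 kcal/mol.

With the class's median, -21.0 kcal/mol plus 2.0 kcal/mol, the estimate for this step, -19.0 kcal/mol, meets the computed value to the tenth; of the two the class's rule lands nearer.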